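What sits at the reacting atoms in `c1c[n:4][c:7]([N:8]=[N+:2]=[N-:6])cn1>>c1c[n:4]2[n:6][n:2][n:8][c:7]2cn1`? On the left you have a pyrazine ring with an azide group on C7, and right next to C7 stands the ring nitrogen N4. As drawn, from left to right, this step is an azide-tetrazole ring closure.

Read the azide chain outward from the ring: C7 carries N8, N8 carries N2, and N2 carries the end atom N6. As drawn, N2 bears a positive formal charge and N6 a negative one. What do you find on the right? A fused system of a six-membered ring and a five-membered ring, with no formal charges drawn. The new ring runs through N4, N6, N2, N8 and C7. Which bond is new? N4-N6, which ties the end of the azide chain to the ring nitrogen. Which bond is gone? None, as drawn.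

A reaction energy is the difference between the reactant and the product, each at its lowest located minimum; one set of geometries, optimised at B3LYP-D3(BJ)/def2-SVP, serves both levels; the comparison is of electronic energies in the gas phase. This step's reaction energy reads 3.7 kcal/mol at B3LYP/def2-SVP and 2.9 kcal/mol at B3LYP-D3(BJ)/def2-SVP, a shift of -0.8 kcal/mol. In this class, with 401 steps counted, shifts run from -1.2 kcal/mol to -0.3 kcal/mol in eight cases of ten, with a median of -0.8 kcal/mol; this step, one of those counted, lies inside that span. For a further step of this class, take 0.8 kcal/mol off its reaction energy at B3LYP/def2-SVP to estimate the one at B3LYP-D3(BJ)/def2-SVP; the margin is 0.5 kcal/mol, as far as that span reaches from the median; that margin is on the change of level alone. Worked on this step, 3.7 kcal/mol less 0.8 kcal/mol makes 2.9 kcal/mol: the value at B3LYP-D3(BJ)/def2-SVP, to the tenth. This step's reaction energy is better taken from ωB97M-V/def2-TZVP, which on the same geometries gives -3.0 kcal/mol. In electronic energy the step is therefore downhill, not uphill.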